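In `C=C(C)[CH:4](N)[NH2:1].N=[C:5]=[NH:6]>>[H]/[N:1]=[C:4](\N)C(=C)C.[H]/N=[CH:5]/[NH2:6]`, the reacting carbon C4 bears H4, two amino groups and an isopropenyl group; N1 is the nitrogen of one of these amino groups, with H1 as one of its two hydrogens, and the carbon C5 of the partner stands between N6 and another nitrogen. A carbon-hydrogen bond forms, a hydrogen-nitrogen bond forms, a carbon-hydrogen bond breaks, a hydrogen-nitrogen bond breaks, a carbon-nitrogen single bond becomes a double bond and a carbon-nitrogen double bond becomes a single bond: this step and the other members of its class, steps that start from two molecules, taken from a public data set and computed anew, share this pattern of bonds. In the steps of one class the same bonds change and the same ones share an atom; the members have at most 9 non-hydrogen atoms. The left-hand molecule is a geminal diamine and its partner is the parent carbodiimide, whose two nitrogens each carry one hydrogen. Two hydrogens pass from the diamine to the carbodiimide. H4 is transferred from carbon to carbon: C4-H4 breaks and C5-H4 forms. H1 is transferred from nitrogen to nitrogen: H1-N1 breaks and N6-H1 forms. Within each molecule one carbon-nitrogen bond changes its order: C4-N1 rises to a double bond and C5-N6 drops to a single bond. At the saddle point the reacting atoms C4, H4, C5, N6, H1 and N1 form a ring of six atoms. The products are the amidine `[H]/[N:1]=[C:4](\N)C(=C)C`, whose C4 now bears no hydrogen and whose N1 bears one, and formamidine `[H]/N=[CH:5]/[NH2:6]`, whose C5 now bears the former H4 and whose N6 bears the former H1 as one of two hydrogens. Electronic energies in the gas phase, barriers from the separated molecules; both levels on geometries from B3LYP-D3(BJ)/def2-SVP. The barrier of this step: 32.6 kcal/mol at B3LYP/def2-SVP; 27.1 kcal/mol at B3LYP-D3(BJ)/def2-SVP; the move, -5.5 kcal/mol. The 33 steps of its class computed alike show -5.6 kcal/mol in the median for that change, eight of ten between -6.7 kcal/mol and -4.8 kcal/mol: this step lies inside that span. For a next step of this class computed alike: add the class's median to the barrier at B3LYP/def2-SVP and allow for 1.1 kcal/mol: in eight of ten or more of these steps the sum lay that near the barrier at B3LYP-D3(BJ)/def2-SVP. Taken as it is, this step's barrier at B3LYP/def2-SVP misses the one at B3LYP-D3(BJ)/def2-SVP by 5.5 kcal/mol; with the median added it reads 27.0 kcal/mol and misses by 0.1 kcal/mol: within the allowance. This step is one of the 33 steps counted.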